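`C=C[N:7]=[N+:3]=[N-:4].CC/[CH:2]=[CH:1]/C=O`

Let us put the bonds on the board. Two bonds have to be made: N7-C1 forms, and N4-C2 forms. Nothing is broken outright. The azide is `C=C[N:7]=[N+:3]=[N-:4]`, with a vinyl group on N7, the formal positive charge on N3 and the formal negative charge on N4. Its partner is the enal `CC/[CH:2]=[CH:1]/C=O`, in which C1 carries the aldehyde group and C2 carries the ethyl group. The product is `C=C[N:7]1[N:3]=[N:4][C@H:2](CC)[C@H:1]1C=O`.

We read the connectivity off the drawings. N7, N3 and N4 are already joined in a chain, and C1 and C2 are already joined to each other, so the two new bonds close a ring. The product ring has five members, and it keeps the vinyl group on N7, the aldehyde group on C1 and the ethyl group on C2. Inside that ring C1-C2 drops to a single bond, and N7-N3 drops to a single bond as well. At the transition state the reacting atoms form a ring of five atoms, and the aldehyde's carbonyl group is s-trans to the reacting C1-C2 double bond.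

What do we want to know? Does the ring close in one go, or is there a stop on the way? Where along the path does the transition state lie? How long are the two new bonds there, and how high is the top?

We need two conventions for what is to come. For every bond figure, by bond order is meant the Wiberg bond order in the IAO basis. For the heights, energies are given in electronic energy at B3LYP-D3(BJ)/def2-SVP in the gas phase, unless something else is named, and a barrier is counted from the complex of the two partners.

On the question of a stop on the way, the path runs in one stage.

Now we walk the path from the reactant end. We look at the two nitrogen-carbon gaps, one at each end of the azide chain, and at the height above the complex. In the calculation, at 4% of the stretch of the path in which the bonds change the electronic energy at B3LYP-D3(BJ)/def2-SVP in the gas phase is 9.7 kcal/mol above the complex of the two partners, with N7-C1 at 2.52 Å (bond order 0.05), N4-C2 at 2.57 Å (0.07).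

Next we ask where the top of the hill is. By the computed path, the transition state comes at 47% of the stretch of the path in which the bonds change. As for its character, judged by how far the bond changes have come, the transition state is early.

What do the two gaps look like close to that place? We keep our eyes on the same two pairs of atoms, N7 with C1 and N4 with C2. Here at 49% of the stretch of the path in which the bonds change the electronic energy at B3LYP-D3(BJ)/def2-SVP in the gas phase is 19.1 kcal/mol above the complex of the two partners, with N7-C1 at 2.12 Å (bond order 0.34), N4-C2 at 2.02 Å (0.45).

Then we ask when each new bond reaches the midpoint of its own change. For the bond at the aldehyde-bearing carbon, N7-C1 reaches half of its change at 62% of the stretch of the path in which the bonds change. For the bond at the ethyl-bearing carbon, N4-C2 reaches half of its change at 52% of that stretch.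

That leaves the height of the hill, which is the last question on the board. The path itself has a barrier of 19.2 kcal/mol in electronic energy above the complex of the two partners at B3LYP-D3(BJ)/def2-SVP in the gas phase. On the same geometries, the second method yields a barrier of 24.4 kcal/mol in electronic energy above the complex of the two partners at ωB97M-V/def2-TZVP//B3LYP-D3(BJ)/def2-SVP in the gas phase.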